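On the reacting atoms of `O=[N+]([O-])/[CH:5]=[CH:9]/[CH:2]=[CH2:4].C/[N:8]=[CH:7]/C1CCC1>>C[N:8]1[C@@H:5]([N+](=O)[O-])[CH:9]=[CH:2][CH2:4][C@H:7]1C1CCC1` sit these groups: a nitro group on C5, a methyl group on N8 and a cyclobutyl group on C7, while C4 is a methylene end. As drawn, from left to right, this step is a hetero-Diels-Alder reaction of a diene with a heterodienophile. As drawn, the new bonds C4-C7 and C5-N8 form, and a six-membered ring closes. C2-C9 rises to a double bond, while C4-C2, C9-C5 and C7-N8 each drop to a single bond. The reacting atoms of the transition state form a ring of six atoms, in the endo arrangement.

The forecaster reasoned that the nitro group would polarize the diene strongly. The forecaster mistook C5 for the electrophilic end, which in this nitrodiene is C4, and so expected the nitrogen lone pair of the imine to be drawn toward C5. The forecaster judged that the imine would be a weak partner without an acid to activate it. The forecaster argued that the gas phase would offer no solvent or catalyst to stabilize the charge separation. The barrier was therefore expected to lie somewhat above that of a plain carbodiene with a plain alkene. For the reaction energy, two pi bonds becoming two sigma bonds should supply a strong driving force. The forecaster thought that turning the carbon-nitrogen pi bond into a sigma bond would gain less than an all-carbon case. The nitro group was also expected to lose its conjugation with the diene. The step should be clearly exothermic and should release less than an all-carbon case.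

How high is the step? Here the level is ωB97M-V/def2-TZVP//B3LYP-D3(BJ)/def2-SVP in the gas phase, energies are told in electronic energy and a barrier is measured from the separated molecules, save where something else is named. The calculation gives a barrier that comes to 23.6 kcal/mol above the separated molecules, in electronic energy at ωB97M-V/def2-TZVP//B3LYP-D3(BJ)/def2-SVP in the gas phase. The blind forecast of 24.0 kcal/mol for the barrier in electronic energy above the separated molecules at ωB97M-V/def2-TZVP//B3LYP-D3(BJ)/def2-SVP in the gas phase was 0.4 kcal/mol too high, which counts as a hit.

The same saddle point can be quoted in other kinds of energy. Zero-point energy comes next, with a barrier that comes to 25.6 kcal/mol above the separated molecules, in electronic energy with zero-point energy at ωB97M-V/def2-TZVP//B3LYP-D3(BJ)/def2-SVP in the gas phase. Enthalpy shows a barrier that comes to 24.6 kcal/mol above the separated molecules, in enthalpy at ωB97M-V/def2-TZVP//B3LYP-D3(BJ)/def2-SVP in the gas phase. The harmonic treatment of free energy yields a barrier that comes to 40.0 kcal/mol above the separated molecules, in free energy (harmonic, 1 atm) at ωB97M-V/def2-TZVP//B3LYP-D3(BJ)/def2-SVP in the gas phase. The treatment of low modes after Grimme yields a barrier that comes to 40.4 kcal/mol above the separated molecules, in free energy (low modes after Grimme, 1 atm) at ωB97M-V/def2-TZVP//B3LYP-D3(BJ)/def2-SVP in the gas phase. The standard state of a free energy names the reference to which each species is referred, and for dissolved species that reference is a fixed concentration. With that reference, the harmonic treatment arrives at a barrier that comes to 38.1 kcal/mol above the separated molecules, in free energy (harmonic, 1 M) at ωB97M-V/def2-TZVP//B3LYP-D3(BJ)/def2-SVP in the gas phase. The low-mode treatment arrives at a barrier that comes to 38.5 kcal/mol above the separated molecules, in free energy (low modes after Grimme, 1 M) at ωB97M-V/def2-TZVP//B3LYP-D3(BJ)/def2-SVP in the gas phase.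

So far each count has begun at the separated molecules. The other starting point is the complex of the two partners, and from there the calculation finds a barrier that comes to 26.6 kcal/mol above the complex of the two partners, in electronic energy at ωB97M-V/def2-TZVP//B3LYP-D3(BJ)/def2-SVP in the gas phase. The same complex carries, in free energy, a barrier that comes to 33.5 kcal/mol above the complex of the two partners, in free energy (harmonic, 1 M) at ωB97M-V/def2-TZVP//B3LYP-D3(BJ)/def2-SVP in the gas phase.

Where does the step lead? The two sides show a -38.4 kcal/mol reaction energy between the separate, relaxed molecules of the two sides, in electronic energy at ωB97M-V/def2-TZVP//B3LYP-D3(BJ)/def2-SVP in the gas phase. The blind forecast of -22.0 kcal/mol for the reaction energy in electronic energy between the separate, relaxed molecules of the two sides at ωB97M-V/def2-TZVP//B3LYP-D3(BJ)/def2-SVP in the gas phase was 16.4 kcal/mol too high. The path has a -33.8 kcal/mol reaction energy between the minima at the two ends of the path, in electronic energy at ωB97M-V/def2-TZVP//B3LYP-D3(BJ)/def2-SVP in the gas phase. The same path also has a -33.1 kcal/mol reaction energy between the minima at the two ends of the path, in electronic energy at B3LYP-D3(BJ)/def2-SVP in the gas phase.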